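`COC[C@@H:7]1[O:1][CH2:9]1`

The bonds at stake are C9-H7, C7-H7 and C7-C9, in the reaction `COC[C@@H:7]1[O:1][CH2:9]1>>COC[C-:7]=[O+:1][CH3:9]`. Its class: steps of two public data sets, computed anew, in which bonds between the same elements form, break and change their order in the same pattern.

What is the starting molecule? It is an epoxide, `COC[C@H:7]1[CH2:9][O:1]1`, with a three-membered ring of two carbons and one oxygen. The ring holds C7, C9 and O1. C7 is the substituted ring carbon: it bears H7 and a methoxymethyl group, and it is a stereocentre as drawn. C9 is the ring's methylene carbon, with two hydrogens of its own and no substituent. O1 bears nothing beyond its two ring bonds.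

What is lost from the reactant? Two bonds break, both at C7. C7-H7 breaks, which takes H7 off the substituted carbon. C7-C9 breaks, which opens the ring along its carbon-carbon side. The oxygen stays bonded to both carbons, so the chain that results runs from C7 through O1 to C9.

What takes their place? One bond forms, and one bond gains order. C9-H7 is the new bond, with the same hydrogen now on the other carbon. C7-O1 rises to a double bond.

What does the product look like? In `COC[C-:7]=[O+:1][CH3:9]`, C9 is a methyl group on O1. C7 bears the methoxymethyl group, no hydrogen and a formal negative charge, and O1 bears a formal positive charge. The two charges cancel, so the product is neutral overall, as the reactant is. The stereocentre at C7 is gone.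

And the methoxymethyl group? Its carbon-oxygen bonds and its link to C7 stand the same on both sides of the reaction.

Geometries from B3LYP-D3(BJ)/def2-SVP; on them electronic energies in the gas phase, barriers from the minimum at the reactant end of the path. This step's barrier reads 79.2 kcal/mol at B3LYP/def2-SVP and 79.0 kcal/mol at B3LYP-D3(BJ)/def2-SVP, a move by -0.2 kcal/mol. Eight of ten of the 223 steps of its class computed alike show a move between -0.6 kcal/mol and +0.2 kcal/mol, with a median of -0.3 kcal/mol: this step lies inside that span. The class's median move, -0.3 kcal/mol, is small: what counts on a next step of this class computed alike is the allowance: the barrier at B3LYP/def2-SVP with the median added came within 0.5 kcal/mol of the barrier at B3LYP-D3(BJ)/def2-SVP in eight of ten or more of these steps. This step's own sum, 78.9 kcal/mol, misses its barrier at B3LYP-D3(BJ)/def2-SVP by 0.1 kcal/mol: within the allowance; taken as it is, the barrier at B3LYP/def2-SVP misses that at B3LYP-D3(BJ)/def2-SVP by 0.2 kcal/mol; this step is itself among the 223 steps counted.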